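I start with what the forecaster could see. It had the structures, the bonds that change, the level and the medium. It had no number of the calculation. I begin where it began, with the drawing. Here is the step: `N#Cc1cccc([C:2]([CH:3]=[CH2:4])=[N+:6]=[N-:1])c1>>N#Cc1cccc([C:2]2=[CH:3][CH2:4][N:1]=[N:6]2)c1`.

The step drawn here, read from left to right, is a 1,5-electrocyclisation of a vinyldiazo compound to a 3H-pyrazole.

I read the left side. C2 carries the aryl ring, the vinyl group and the diazo unit. N6 is bonded to C2, and N1 is the terminal nitrogen. The vinyl group is C3 and C4, and C4 is a methylene end. The cyano group stands meta to C2 on the aryl ring. Now the right side. I count a five-membered ring. Its members are C2, C3, C4, N1 and N6. One bond forms, and that is C4-N1. No bond is marked as breaking. C4-C3 drops to a single bond. C3-C2 rises to a double bond, and C2-N6 drops to a single bond. That settles the drawing, and I move on.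

Now the forecaster's reasoning. It reasoned that the aryl ring on C2 would spread the partial negative charge of the diazo carbon. The forecaster expected that to make the open form comfortable and to raise the barrier. It thought the meta cyano group would stabilise the reactant a bit further. Nothing on C4 should stand in the way of N1. The forecaster reasoned that loss of the cumulated diazo unit would make the step strongly exergonic. It reasoned that such a step would have its transition state on the reactant side. It expected the forming bond to be still long there. The forecaster concluded with one figure for the barrier and one for the forming bond, and it expected an early transition state.

I turn to the calculation now, one question at a time. What does the path look like? The path runs in one stage. The saddle point carries a single imaginary frequency of 527i cm-1.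

How high is it? I need the ground for every energy in this text: what follows is free energy (low modes after Grimme, 1 atm) at ωB97M-V/def2-TZVP on geometries from B3LYP-D3(BJ)/def2-SVP in the gas phase wherever nothing else is named, with each barrier counted from the reactant at its lowest located minimum.

Does a continuum medium move the climb? Going from the gas phase to the SMD (solvation model based on density) continuum model of acetonitrile at B3LYP-D3(BJ)/def2-SVP, in electronic energy, moves the barrier, counted from the reactant at its lowest located minimum, by 1.0 kcal/mol, which counts as about the same. I check one more medium. Going from the gas phase to the SMD (solvation model based on density) continuum model of toluene at B3LYP-D3(BJ)/def2-SVP, in electronic energy, moves the barrier, counted from the reactant at its lowest located minimum, by 0.7 kcal/mol, which counts as about the same.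

Now the height itself, on all five levels. On the geometries optimised at B3LYP-D3(BJ)/def2-SVP, the saddle point's and those of the minima on both sides, the barrier in free energy (low modes after Grimme, 1 atm) above the reactant at its lowest located minimum in the gas phase comes to 23.8 kcal/mol at B3LYP-D3(BJ)/def2-SVP, 22.1 kcal/mol at B3LYP/6-31G(d), 26.7 kcal/mol at M06-2X/6-311+G(d,p), 25.9 kcal/mol at ωB97X-D/def2-SVP and 24.6 kcal/mol at ωB97M-V/def2-TZVP. The blind forecast of 22.0 kcal/mol for the barrier in free energy (low modes after Grimme, 1 atm) above the reactant at its lowest located minimum at ωB97M-V/def2-TZVP//B3LYP-D3(BJ)/def2-SVP in the gas phase came out 2.6 kcal/mol too low.

How do the two ends of the step compare? The ring closure comes with a reaction energy in free energy (low modes after Grimme, 1 atm) between the separate, relaxed molecules of the two sides at ωB97M-V/def2-TZVP//B3LYP-D3(BJ)/def2-SVP in the gas phase that comes to -13.2 kcal/mol.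

Next I take the forming bond. The closed ring has C4-N1 at 1.47 Å at the product end of the path. The optimised saddle point has C4-N1 at 2.19 Å at the transition state. The forecast of 2.25 Å for C4-N1 came out 0.06 Å too long, which counts as a hit.

Lengths are done, and I go on to the electrons. One more convention comes in here: charges are IAO charges and bond orders are Wiberg bond orders in the IAO basis, at B3LYP-D3(BJ)/def2-SVP.

I take the two atoms of the new bond in turn. The carbon end has a charge of -0.31 e on C4 at the reactant end of the path, next to a charge of -0.32 e on C4 at the transition state. The nitrogen end has a charge of -0.09 e on N1 at the reactant end of the path, next to a charge of -0.08 e on N1 at the transition state.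

Now the bonds at the saddle point. I begin with the new one, and the structure has C4-N1 with a bond order of 0.44. C4-N1 stands at 39% of its change in bond order. The neighbouring bonds show C3-C2 with a bond order of 1.39, C4-C3 with a bond order of 1.46 and N6-N1 with a bond order of 2.12.

One question remains: where does this saddle point stand on the path? The blind forecast that the transition state would be early holds: this is an early transition state.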